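What sits on the reacting atoms? The step as drawn is `C1CC[S:8]C1.C1CC1[CH2:3][Br:9]>>C1CC[S+:8]([CH2:3]C2CC2)C1.[Br-:9]`. The sulfide is a saturated ring of five atoms, four carbons and one sulfur. S8 has a ring methylene group on either side. C3 is a methylene carbon that carries Br9 and a cyclopropyl ring. On the right, S8 bears a formal positive charge and three carbon neighbours, and Br9 stands alone as an anion. S8-C3 forms and C3-Br9 breaks. The step drawn here, read from left to right, is a bimolecular alkylation of a sulfide by an alkyl halide to a sulfonium salt.

What should one expect from the structures alone? The forecaster reasoned that C3 was a primary carbon open to attack from the back side. The forecaster judged that the cyclopropyl ring would hardly hinder that approach. Its bent bonds should stabilize positive charge at C3 and should ease the barrier slightly. The sulfur should be a soft, polarizable nucleophile, and bromide should be a good leaving group. The forecaster inferred its barrier from these points. The forecaster argued that a strong carbon-sulfur bond would replace a carbon-bromine bond, but that a charge-separated pair would be created. It reasoned that the polar continuum would stabilize both ions. The cyclopropylmethyl group should add some stabilization to the cation. The forecaster expected a step that ran downhill.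

What has to be fixed before any height means something? Barriers are counted from the separated molecules; unless something else is named they are given in electronic energy, in a conductor-like polarizable continuum model of acetonitrile, at ωB97M-V/def2-TZVP//B3LYP-D3(BJ)/ma-def2-SVP (with p functions on hydrogen); the geometries were optimised in that medium too. That convention yields a 15.0 kcal/mol barrier in electronic energy above the separated molecules at ωB97M-V/def2-TZVP//B3LYP-D3(BJ)/ma-def2-SVP (with p functions on hydrogen) in a conductor-like polarizable continuum model of acetonitrile. On the height of this saddle point, the blind forecast of 22.0 kcal/mol for the barrier in electronic energy above the separated molecules at ωB97M-V/def2-TZVP//B3LYP-D3(BJ)/ma-def2-SVP (with p functions on hydrogen) in a conductor-like polarizable continuum model of acetonitrile came out 7.0 kcal/mol too high.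

Is that one number enough? With the zero-point term included, the calculation arrives at a 15.1 kcal/mol barrier in electronic energy with zero-point energy above the separated molecules at ωB97M-V/def2-TZVP//B3LYP-D3(BJ)/ma-def2-SVP (with p functions on hydrogen) in a conductor-like polarizable continuum model of acetonitrile. Going from electronic energy to electronic energy with zero-point energy at B3LYP-D3(BJ)/ma-def2-SVP (with p functions on hydrogen) in a conductor-like polarizable continuum model of acetonitrile moves the barrier, counted from the separated molecules, by 0.1 kcal/mol, which counts as about the same. The enthalpy of activation is the difference in enthalpy between the saddle point and the reactants, which is electronic energy plus the zero-point and thermal terms and the pressure-volume term. The enthalpy scale shows a 15.4 kcal/mol barrier in enthalpy above the separated molecules at ωB97M-V/def2-TZVP//B3LYP-D3(BJ)/ma-def2-SVP (with p functions on hydrogen) in a conductor-like polarizable continuum model of acetonitrile. Going from electronic energy to enthalpy at B3LYP-D3(BJ)/ma-def2-SVP (with p functions on hydrogen) in a conductor-like polarizable continuum model of acetonitrile moves the barrier, counted from the separated molecules, by 0.4 kcal/mol, which counts as about the same.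

What remains is free energy, and here the harmonic treatment yields a 25.8 kcal/mol barrier in free energy (harmonic, 1 atm) above the separated molecules at ωB97M-V/def2-TZVP//B3LYP-D3(BJ)/ma-def2-SVP (with p functions on hydrogen) in a conductor-like polarizable continuum model of acetonitrile. Going from electronic energy to free energy (harmonic, 1 atm) at B3LYP-D3(BJ)/ma-def2-SVP (with p functions on hydrogen) in a conductor-like polarizable continuum model of acetonitrile raises the barrier, counted from the separated molecules, by 10.8 kcal/mol. How much of that hangs on the softest vibrations? Treating the low modes after Grimme gives a 27.0 kcal/mol barrier in free energy (low modes after Grimme, 1 atm) above the separated molecules at ωB97M-V/def2-TZVP//B3LYP-D3(BJ)/ma-def2-SVP (with p functions on hydrogen) in a conductor-like polarizable continuum model of acetonitrile. And the standard state? The harmonic treatment on a concentration reference delivers a 23.9 kcal/mol barrier in free energy (harmonic, 1 M) above the separated molecules at ωB97M-V/def2-TZVP//B3LYP-D3(BJ)/ma-def2-SVP (with p functions on hydrogen) in a conductor-like polarizable continuum model of acetonitrile. The Grimme treatment on that reference delivers a 25.1 kcal/mol barrier in free energy (low modes after Grimme, 1 M) above the separated molecules at ωB97M-V/def2-TZVP//B3LYP-D3(BJ)/ma-def2-SVP (with p functions on hydrogen) in a conductor-like polarizable continuum model of acetonitrile.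

Where does the step lead once the saddle point is passed? The path shows a -9.9 kcal/mol reaction energy in electronic energy between the minima at the two ends of the path at ωB97M-V/def2-TZVP//B3LYP-D3(BJ)/ma-def2-SVP (with p functions on hydrogen) in a conductor-like polarizable continuum model of acetonitrile. The geometry method yields a -9.9 kcal/mol reaction energy in electronic energy between the minima at the two ends of the path at B3LYP-D3(BJ)/ma-def2-SVP (with p functions on hydrogen) in a conductor-like polarizable continuum model of acetonitrile. The two sides yield a -8.0 kcal/mol reaction energy in electronic energy between the separate, relaxed molecules of the two sides at ωB97M-V/def2-TZVP//B3LYP-D3(BJ)/ma-def2-SVP (with p functions on hydrogen) in a conductor-like polarizable continuum model of acetonitrile. The blind forecast of -4.0 kcal/mol for the reaction energy in electronic energy between the separate, relaxed molecules of the two sides at ωB97M-V/def2-TZVP//B3LYP-D3(BJ)/ma-def2-SVP (with p functions on hydrogen) in a conductor-like polarizable continuum model of acetonitrile came out 4.0 kcal/mol too high.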